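As drawn, one substituent sits on the reacting atoms of `C[Si](C)(C)C[C@@H:6]1[CH2:9][CH:4]=[N:5]1`: a trimethylsilylmethyl group on C6, the saturated ring carbon bonded to nitrogen. C6 also carries one hydrogen and is a stereocentre. Its ring neighbour C9 is a methylene carbon with two hydrogens, C4 carries one hydrogen, and N5 carries no substituent. The silicon atom stands one carbon away from C6, joined to it through a methylene link, and it bears three methyl groups. The molecule holds a single four-membered ring of three carbons and one nitrogen, with one carbon-nitrogen double bond in that ring. Around the ring the atoms run C6, C9, C4, N5 and back to C6.

The reaction is a ring opening with one reactant and one product, `C[Si](C)(C)C/[CH:6]=[N:5]\[CH:4]=[CH2:9]`. One bond breaks and no bond forms. C9-C6 breaks, and in the same step C9-C4 rises to a double bond, N5-C6 rises to a double bond, and C4-N5 drops to a single bond. The product has no ring: the four former ring atoms now make an open chain in the order C6, N5, C4, C9, with the C4-N5 single bond between two double bonds. C9 is the terminal methylene of a vinyl group on N5, and C4 is the inner carbon of that vinyl group. C6 keeps its hydrogen and its trimethylsilylmethyl group and is no longer a stereocentre. As drawn, the trimethylsilylmethyl group and the vinyl group stand on the same side of the carbon-nitrogen double bond at C6. The silicon atom, its three methyl groups and the methylene link appear unchanged at the end of the chain.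

A card of this reaction's class is counted over 44 reactions that we have computed ourselves, each with a path that joins its two ends; each is, as drawn, a four-electron ring opening of a 1-azetine; all of them are computed here along the path that forms the new carbon-nitrogen double bond in the (Z) form, and start from a 1-azetine with a group at position 4, the saturated carbon on nitrogen. At ωB97M-V/def2-TZVP//B3LYP-D3(BJ)/def2-SVP in the gas phase, all energies are electronic; a barrier counts from the minimum at the reactant end of the path. The card's barriers have a median of 39.2 kcal/mol; eight of ten lie between 35.7 kcal/mol and 42.9 kcal/mol. Tried on its own members, each left out in turn, the median of the others misses the calculated barrier by 1.9 kcal/mol on the mean; 68% of these estimates lie within two kcal/mol. Made without this reaction, the estimate is 39.2 kcal/mol. The barrier from the calculation itself is 40.9 kcal/mol. This barrier lies inside the span in which eight of ten of the card's barriers lie. At 1.7 kcal/mol too low, the estimate's miss is about as large as the card's mean error of 1.9 kcal/mol. At the saddle point, for C9-C6 the card's middle eight tenths run from 2.13 Å to 2.17 Å, the card's estimate is 2.16 Å, the calculated length 2.17 Å. Judged by how far the bond changes have come, the transition state is central.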